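Let us put the step on the board and read off what sits on the reacting atoms: `C/[N:9]=[CH:8]/[N-:3][N+:4]#[C:2]c1ccc(Br)cc1>>C[n:9]1[cH:8][n:3][n:4][c:2]1-c1ccc(Br)cc1`. N9 carries the methyl group and is double-bonded to C8, which bears a single hydrogen. C8 is joined to N3, the atom with the formal negative charge, and N3 is joined to N4, the atom with the formal positive charge. N4 is triple-bonded to C2, and C2 carries the bromophenyl group, with the bromine para to the chain. So the chain runs from N9 through C8, N3 and N4 to C2, and its two ends are the atoms we need to join.

As drawn, from left to right, this step is a ring closure of an N-imidoyl nitrile imine to a 4H-1,2,4-triazole.

What has to change? One bond forms, C2-N9, and no bond breaks in the drawing. The product is drawn with a five-membered ring. Around that ring the drawing also moves the multiple bonds. C8-N9 drops to a single bond, and N3-C8 rises to a double bond. C2-N4 is drawn triple on the left and double on the right. So we have some questions for the calculation. How far apart are the two ends at the saddle point? How far has each of these bonds travelled by then? Does charge shift between C2 and N9? How high is the climb, and where does it end?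

Before we take these up, we need our terms: by bond order is meant the Wiberg bond order in the IAO basis, by charge the IAO charge, at B3LYP-D3(BJ)/def2-SVP. The optimised saddle point shows C2-N9 at 2.46 Å at the transition state, against C2-N9 at 1.38 Å at the product end of the path. In the same structure we find a C2-N9 bond order of 0.19 at the transition state, and C2-N9 stands at 12% of its change in bond order. Along the chain, the calculation has an N3-C8 bond order of 1.20, a C2-N4 bond order of 2.20 and a C8-N9 bond order of 1.73.

Where between reactant and product does this structure lie? This is an early transition state. Is there any intermediate along the way? The path has a single stage.

Now the charges at the two ends of the new bond. In the calculation, C2 carries a charge of 0.09 e on C2 at the reactant end of the path and a charge of 0.15 e on C2 at the transition state. N9 carries a charge of -0.35 e on N9 at the reactant end of the path and a charge of -0.33 e on N9 at the transition state.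

Now we turn to the heights, and we fix the convention: unless something else is named, barriers are counted from the minimum at the reactant end of the path and given in enthalpy, in the gas phase, at PBE0-D3(BJ)/def2-TZVP//B3LYP-D3(BJ)/def2-SVP. How high is the climb to the saddle point? The calculation gives a barrier of 5.0 kcal/mol at PBE0-D3(BJ)/def2-TZVP//B3LYP-D3(BJ)/def2-SVP in the gas phase, in enthalpy, above the minimum at the reactant end of the path. And where does the step end? The closed ring comes out with a -55.5 kcal/mol reaction energy at PBE0-D3(BJ)/def2-TZVP//B3LYP-D3(BJ)/def2-SVP in the gas phase, in enthalpy, between the minima at the two ends of the path.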